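`C/[N+:1]([CH2-:8])=[CH:4]/C#N.C1CC1[CH:7]=[CH2:5]`

We have two new bonds to make, C4-C5 and C8-C7, and no bond breaks as drawn. C5-C7 and N1-C4 each drop to a single bond. On the board stands `C/[N+:1]([CH2-:8])=[CH:4]/C#N`. In it, C8 is a methylene end on N1, C4 carries the cyano group and is doubly bonded to N1, N1 has the positive formal charge and C8 the negative one. Facing it is the alkene `C1CC1[CH:7]=[CH2:5]`, whose C5 is a terminal methylene and whose C7 bears a cyclopropyl group. The second member swaps that alkene for `C[CH:7]=[CH2:5]`, with a methyl group on C7. Everything else stays as drawn. Each product, `CN1C[C@@H](C2CC2)C[C@H]1C#N` and `C[C@@H]1C[C@H](C#N)N(C)C1`, is a five-membered ring with one nitrogen in it.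

Where does the change sit? On C7 itself, an atom that gains a bond in this step: C8-C7 closes there. The other new bond, C4-C5, forms at C5, next to C7. The cyclopropyl group brings a three-membered ring onto C7, and the methyl group brings a single carbon. What does this exchange do to the barrier? Does C8-C7 stand at a different stage in the two transition states, and does C4-C5? How evenly do the two bonds change, and where does the step end?

We need energies now. Energies are given in electronic energy at ωB97M-V/def2-TZVP//B3LYP-D3(BJ)/def2-SVP in the gas phase, unless something else is named, and a barrier is counted from the separated molecules. Setting the two members side by side, going from the cyclopropyl member to the methyl member raises the barrier in electronic energy above the separated molecules at ωB97M-V/def2-TZVP//B3LYP-D3(BJ)/def2-SVP in the gas phase by 1.4 kcal/mol, from 2.1 kcal/mol to 3.5 kcal/mol.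

Now to the transition state of each member, and to C8-C7, then C4-C5. Bond orders are Wiberg bond orders in the IAO basis, at B3LYP-D3(BJ)/def2-SVP. How far has each bond come, and how evenly do the two move? The two members are about the same in the mean share of their change in bond order that the two forming bonds have made, the share of its change in bond order that C4-C5 has made, the share of its change in bond order that C8-C7 has made and the synchronicity, all at the transition state. Where on the path does the saddle point stand? In the calculation, the transition state is early in both members.

And where does the step end? The reaction energy in electronic energy between the separate, relaxed molecules of the two sides at ωB97M-V/def2-TZVP//B3LYP-D3(BJ)/def2-SVP in the gas phase for the cyclopropyl member, -65.2 kcal/mol, is lower than that for the methyl member, -63.2 kcal/mol.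

Last, the same two structures give a second pair of barriers: the barrier in electronic energy above the separated molecules at B3LYP-D3(BJ)/def2-SVP in the gas phase for the methyl member, 0.6 kcal/mol, is higher than that for the cyclopropyl member, -1.2 kcal/mol.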